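Which bonds does the step `C[C:5]#[N+:3][CH2-:9].COc1ccccc1[C:1]#[C:7]C>>COc1ccccc1[C:1]1=[C:7](C)[C:5](C)=[N:3][CH2:9]1` make, and what stands at each reacting atom on either side of it?

C5-C7 and C9-C1 have to be made, and no two atoms bonded on the left side are parted on the right. As drawn, from left to right, this step is a 1,3-dipolar cycloaddition of a nitrile ylide to an alkyne. The ylide `[CH2-:9][N+:3]#[C:5]C` is a chain of four heavy atoms: a methyl group on C5, C5 triply bonded to N3, and N3 singly bonded to the methylene carbon C9. As drawn, N3 bears the formal positive charge and C9 the formal negative charge. The alkyne `C[C:7]#[C:1]c1ccccc1OC` carries no formal charge, and its triple bond lies between C1 and C7. C1 bears an aryl group, a benzene ring with a methoxy group ortho to the point of attachment, and C7 bears a methyl group. The product `COc1ccccc1[C:1]1=[C:7](C)[C:5](C)=[N:3][CH2:9]1` is one neutral molecule with a ring of five atoms, four carbons and one nitrogen, linked in the order C1, C7, C5, N3, C9. The new bond C5-C7 joins the methyl-bearing carbon of the ylide to the methyl-bearing carbon of the alkyne, and the new bond C9-C1 joins the methylene carbon to the aryl-bearing carbon. C5-N3, triple on the left side, stands as a double bond in the product, and C7-C1, also triple on the left side, stands as a double bond in the ring. C9 is the one ring carbon that bears hydrogen, and the formal charges on N3 and C9 are gone in the product as drawn.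

Only the level of the energy changes: the geometries are those of B3LYP-D3(BJ)/def2-SVP; reaction energies are differences between the separate, relaxed molecules of the two sides; electronic energies in the gas phase are used throughout. For this step the calculation gives a reaction energy of -91.3 kcal/mol at B3LYP-D3(BJ)/def2-SVP and of -95.4 kcal/mol at ωB97M-V/def2-TZVP; that is a shift of -4.1 kcal/mol. Over 296 counted steps of this class, the median shift is -2.9 kcal/mol, with eight of ten between -4.5 kcal/mol and -2.2 kcal/mol; this step, one of those counted, lies inside that span. With a further step of this class in hand, its reaction energy at B3LYP-D3(BJ)/def2-SVP less 2.9 kcal/mol stands for the one at ωB97M-V/def2-TZVP, with a margin of 1.6 kcal/mol, that span's farthest reach from its median; what the margin covers is the shift's spread among the counted steps, not the error of either level. For this step the rule yields -91.3 kcal/mol less 2.9 kcal/mol, that is -94.2 kcal/mol, where ωB97M-V/def2-TZVP gives -95.4 kcal/mol, a gap of 1.2 kcal/mol, inside the margin.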